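Notes to self: one saddle point, several barriers. Bonds to make in `c1ccc([C:5]#[N+:9][S-:7])cc1.OC[C:3]#[CH:1]>>OC[c:3]1[s:7][n:9][c:5](-c2ccccc2)[cH:1]1`: C5-C1 and S7-C3. The drawing marks no bond as broken. C5-N9 and C1-C3 are triple bonds on the left and stand in the ring on the right. The phenyl group is on C5, the hydroxymethyl group is on C3, and C1 keeps its hydrogen. The product `OCc1cc(-c2ccccc2)ns1` has a five-membered ring.

The step drawn here, read from left to right, is a 1,3-dipolar cycloaddition of a nitrile sulfide to an alkyne.

So what is the barrier of this step? Which number do I quote when the kind of energy changes, and which when the starting point of the count changes? I want one anchor number to measure the others against. To fix the anchor, here the level is ωB97M-V/def2-TZVP//B3LYP-D3(BJ)/def2-SVP in the gas phase, energies are told in electronic energy and a barrier is measured from the separated molecules, save where something else is named. On that footing the step has a 9.4 kcal/mol barrier at ωB97M-V/def2-TZVP//B3LYP-D3(BJ)/def2-SVP in the gas phase, in electronic energy, above the separated molecules.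

Now the kinds of energy, one at a time. Zero-point energy is the vibrational energy that a molecule keeps even at absolute zero. With it included, the step has a 9.9 kcal/mol barrier at ωB97M-V/def2-TZVP//B3LYP-D3(BJ)/def2-SVP in the gas phase, in electronic energy with zero-point energy, above the separated molecules. Enthalpy comes next, and here the step has a 9.7 kcal/mol barrier at ωB97M-V/def2-TZVP//B3LYP-D3(BJ)/def2-SVP in the gas phase, in enthalpy, above the separated molecules. Free energy with every mode harmonic gives a 21.6 kcal/mol barrier at ωB97M-V/def2-TZVP//B3LYP-D3(BJ)/def2-SVP in the gas phase, in free energy (harmonic, 1 atm), above the separated molecules. For the size of that move, going from electronic energy to free energy (harmonic, 1 atm) at B3LYP-D3(BJ)/def2-SVP in the gas phase raises the barrier, counted from the separated molecules, by 12.2 kcal/mol. Handling the low modes after Grimme gives a 22.3 kcal/mol barrier at ωB97M-V/def2-TZVP//B3LYP-D3(BJ)/def2-SVP in the gas phase, in free energy (low modes after Grimme, 1 atm), above the separated molecules. The standard state is the last thing to vary here. In the molar standard state, harmonic modes give a 19.7 kcal/mol barrier at ωB97M-V/def2-TZVP//B3LYP-D3(BJ)/def2-SVP in the gas phase, in free energy (harmonic, 1 M), above the separated molecules. The low-mode treatment on that same standard state gives a 20.4 kcal/mol barrier at ωB97M-V/def2-TZVP//B3LYP-D3(BJ)/def2-SVP in the gas phase, in free energy (low modes after Grimme, 1 M), above the separated molecules.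

Where does the count begin? So far every barrier starts from the separated molecules. But the two partners also form a complex, and that minimum at the reactant end of the path is a zero of its own. From that minimum the climb comes to a 15.8 kcal/mol barrier at ωB97M-V/def2-TZVP//B3LYP-D3(BJ)/def2-SVP in the gas phase, in electronic energy, above the complex of the two partners. The free energy on the same zero comes to a 17.2 kcal/mol barrier at ωB97M-V/def2-TZVP//B3LYP-D3(BJ)/def2-SVP in the gas phase, in free energy (harmonic, 1 M), above the complex of the two partners. For the distance between the two zeros, counted from the complex of the two partners the barrier in electronic energy at B3LYP-D3(BJ)/def2-SVP in the gas phase is 9.5 kcal/mol higher than counted from the separated molecules. One caution: in a basis of this size each partner borrows the other's basis functions once the two are close, which lowers the complex and the transition state by a few kcal/mol against the separated molecules (basis-set superposition).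

That leaves where the step leads. The reaction has a -80.5 kcal/mol reaction energy at ωB97M-V/def2-TZVP//B3LYP-D3(BJ)/def2-SVP in the gas phase, in electronic energy, between the minima at the two ends of the path. The path shows a -72.1 kcal/mol reaction energy at B3LYP-D3(BJ)/def2-SVP in the gas phase, in electronic energy, between the minima at the two ends of the path.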